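Student: When this azide meets this nitrile, which bonds change, and what is the barrier of the step?

Tutor: Start with what sits on the reacting atoms in `COC(=O)C[N:6]=[N+:9]=[N-:8].Fc1cc(F)cc([C:2]#[N:3])c1>>COC(=O)C[n:6]1[n:9][n:8][n:3][c:2]1-c1cc(F)cc(F)c1`. In the azide, N6 carries a methylene group, and that methylene group is joined to the carbonyl carbon of a methyl ester. N6 is bonded to the central nitrogen N9, which carries the formal positive charge, and N9 is bonded to the terminal nitrogen N8, which carries the formal negative charge. The partner is a benzene ring with a cyano group: C2 is the cyano carbon, joined to a ring carbon, and N3 is the cyano nitrogen at the open end of the triple bond C2-N3. Two fluorine atoms stand on the benzene ring, each meta to the cyano group. The step drawn here, read from left to right, is a 1,3-dipolar cycloaddition of an organic azide to a cyano group. Two bonds form: N6-C2 forms between the substituted azide nitrogen and the cyano carbon, and N8-N3 forms between the terminal azide nitrogen and the cyano nitrogen. The azide bonds N6-N9 and N9-N8 and the cyano bond C2-N3 are ring bonds in the product `COC(=O)C[n:6]1[n:9][n:8][n:3][c:2]1-c1cc(F)cc(F)c1`. What is new there is a five-membered ring of four nitrogens and one carbon, and the formal charges of the azide are gone. N9, N8 and N3 bear ring bonds alone, N6 bears the methylene group with its ester, and C2 bears the difluorinated benzene ring. The two barriers told here count from the separated molecules; in this class two molecules meet at the saddle point; all at B3LYP-D3(BJ)/def2-SVP, geometries and harmonic frequencies too, as ideal gases at 298.15 K and 1 atm each. Zero-point energy, thermal enthalpy and entropy all change on the way up; the first two changes, and minus the temperature times the third, make the electronic barrier a free energy of activation. For this step the calculation gives 18.2 kcal/mol in electronic energy and 31.9 kcal/mol in free energy: its correction is +13.7 kcal/mol. +13.3 kcal/mol is the entropy term by itself: where two molecules moved and turned freely, one unit does so at the saddle point, and the rest has become vibration. 31 of this class's steps give a median correction of +13.6 kcal/mol; their middle four fifths span +12.8 kcal/mol to +14.3 kcal/mol; the step told here lies inside that range. Once 13.6 kcal/mol was added, the electronic barrier came within the margin, 0.8 kcal/mol, of the barrier in free energy in at least four of five counted steps; estimate a further step likewise. For this step the sum is 31.8 kcal/mol, the computed barrier 31.9 kcal/mol: a gap of 0.1 kcal/mol, inside the margin.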